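`C[C:3](O)=[O:7].O1[CH2:9][CH:8]1[CH3:4]`

Both reactions pair the same epoxide, `[CH3:4][CH:8]1[CH2:9]O1`, with a carboxylic acid, and the two acids differ only in the group on C3. In `C[C:3](=[O:7])O` that carbon bears a methyl group, in `[O:7]=[CH:3]O` a hydrogen. C3 is itself a reacting atom. Between reactants and product C3-C9 forms and O7-H4 forms, while C9-C8 breaks and C4-H4 breaks; the six reacting atoms make up a ring at the transition state. The varied group therefore sits directly on an atom that gains a bond, next to O7, and further off from C8 and C4. The labelled equation for the methyl member is `C[C:3](O)=[O:7].O1[CH2:9][CH:8]1[CH3:4]>>C[C:3](O)([OH:7])[CH2:9]O[CH:8]=[CH2:4]`, and the product of the hydrogen member is `C=COCC(O)O`.

From the structures alone, the forecaster reasoned that a methyl group donates into the carbonyl and should leave C3 a poorer acceptor for the incoming carbon. It also reasoned that the change of C3 from three to four neighbours should cost more room when one of them is a methyl group. The forecaster thought that the hydrogen transfer to O7 would hardly feel the remote alkyl group, so that nothing would offset these two effects. The hydrogen member was therefore expected to react with the lower barrier.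

A word on conventions is needed at this point: unless something else is named, an energy here is an electronic energy at B3LYP-D3/TZVP in the gas phase, and a barrier is counted from the separate reactants, each as the data set optimised it on its own. The energies are the RGD1 data set's own, at B3LYP-D3/TZVP; the set assigned each saddle point to its reaction with a trained classifier and reports no path followed from any of them at a DFT level; bond orders and charges are ours, at B3LYP-D3(BJ)/def2-SVP on the data set's geometries. On the two barriers: the blind forecast that the hydrogen member would have the lower barrier holds: the barrier in electronic energy at B3LYP-D3/TZVP in the gas phase (above the separate reactants, each as the data set optimised it on its own) for the methyl member, 62.9 kcal/mol, is higher than that for the hydrogen member, 60.2 kcal/mol. The calculation gives the difference directly: the barrier in electronic energy at B3LYP-D3/TZVP in the gas phase (above the separate reactants, each as the data set optimised it on its own) of the methyl member lies 2.7 kcal/mol above that of the hydrogen member. On the size of that gap: the blind forecast of 3.0 kcal/mol for the gap by which the hydrogen member would lie below the other, both barriers taken in electronic energy at B3LYP-D3/TZVP in the gas phase (above the separate reactants, each as the data set optimised it on its own), came out 0.3 kcal/mol too large, which counts as a hit.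

The transition states can now be set side by side, bond by bond. The group stands on C3. The natural bond to ask about is the new carbon-carbon bond, where the calculation finds that C3-C9 at the transition state of the hydrogen member, 1.92 Å, is shorter than C9-C3 at the transition state of the methyl member, 2.01 Å. The neighbouring atom O7 receives the hydrogen, and there O7-H4 at the transition state of the hydrogen member, 1.35 Å, is longer than H4-O7 at the transition state of the methyl member, 1.29 Å. For the bond that this hydrogen gives up, C4-H4 at the transition state of the hydrogen member, 1.28 Å, is shorter than that bond at the transition state of the methyl member, 1.32 Å. For the ring bond of the epoxide, C9-C8 at the transition state of the hydrogen member, 1.90 Å, and C8-C9 at the transition state of the methyl member, 1.89 Å, are about the same.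

How far each bond has changed calls for a definition: the bond orders are of Wiberg's kind, in the IAO basis, at B3LYP-D3(BJ)/def2-SVP on the data set's geometries. Within the hydrogen member, C9-C8 and C3-C9 are about equally far along at the transition state of the hydrogen member, and C3-C9 is further along than O7-H4 at the transition state of the hydrogen member. For the two bonds to the transferred hydrogen, at the transition state of the hydrogen member, C4-H4 and O7-H4 are about equally far along, and likewise at the transition state of the methyl member, C4-H4 and H4-O7 are about equally far along. As a measure of evenness the calculation gives a synchronicity of 0.89 at the transition state of the hydrogen member, against a synchronicity of 0.94 at the transition state of the methyl member. Averaged over the four bonds, the mean share of their change in bond order that the four forming and breaking bonds have made at the transition state of the hydrogen member, 51%, and that at the transition state of the methyl member, 52%, are about the same, and the transition state is central in both members. As to the energy of the overall step, the reaction energy in electronic energy at B3LYP-D3/TZVP in the gas phase (between the molecules of the two sides, each as the data set optimised it on its own) for the hydrogen member, -8.7 kcal/mol, and that for the methyl member, -7.7 kcal/mol, are about the same.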